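The bonds at issue in `CC/[CH:7]=[C:3](\F)C(=[OH+])[CH:2]=[CH2:6]>>CC[C@H:7]1[CH2:6][CH+:2]C(O)=[C:3]1F` are C6-C7, which forms, and C6-C2 and C3-C7, each of which drops to a single bond. As drawn, from left to right, this step is a Nazarov cyclisation. The reactant, `[CH2:6]=[CH:2]C(=[OH+])/[C:3](F)=[CH:7]/CC`, is a cation: a ketone protonated on oxygen, with the formal positive charge drawn on that oxygen, which carries one hydrogen. The carbon bearing this oxygen has no label of its own here, and it stands in the middle of a chain of five carbons that runs from C6 through C2 to that carbon and on through C3 to C7. C2 and C6 are the two carbons of a vinyl group: C2 bears one hydrogen and is joined to the oxygen-bearing carbon, and C6 is a methylene end with two hydrogens. On the other side lies the second double bond of the chain, between C3 and C7. C3 bears fluorine and is joined directly to the oxygen-bearing carbon, while C7 bears one hydrogen and an ethyl group. As drawn, the ethyl group and the fluorine lie on the same side of this double bond. C6 and C7 are the two ends of the chain, and they are the atoms that become bonded. The product, `CC[C@H:7]1[CH2:6][CH+:2]C(O)=[C:3]1F`, holds a new five-membered ring of C7, C6, C2, the oxygen-bearing carbon and C3, closed by C6-C7. In it C7 is a stereocentre bearing hydrogen and the ethyl group, C6 is a ring methylene, C2 carries one hydrogen and the formal positive charge, and C3 keeps its fluorine and is doubly bonded to the ring carbon, which now bears a hydroxyl group. Geometries from B3LYP-D3(BJ)/def2-SVP; on them electronic energies in the gas phase, barriers from the reactant at its lowest located minimum. This step's barrier reads 24.1 kcal/mol at B3LYP/def2-SVP and 22.2 kcal/mol at B3LYP-D3(BJ)/def2-SVP, a move by -1.9 kcal/mol. For that change the class's median is -1.5 kcal/mol over 73 steps computed alike; eight of ten lie between -2.3 kcal/mol and -0.6 kcal/mol; this step lies inside that span. What to allow for on a next step of this class computed alike: 0.9 kcal/mol around the barrier at B3LYP/def2-SVP with the class's median added, as in eight of ten or more of these steps. For this step too the sum came within the allowance: 22.6 kcal/mol, 0.4 kcal/mol from its barrier at B3LYP-D3(BJ)/def2-SVP; with nothing added the two barriers lie 1.9 kcal/mol apart; this step is one of the 73 steps counted.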